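Two bonds form and one breaks in `C[C:1](C)=[O+:6][O-:9].CC(C)(C)[SH:2]>>CC(C)(C)[S:2][C:1](C)(C)[O:6][OH:9]`: C1-S2 and O9-H2 are the new bonds, and S2-H2 is lost. As drawn, from left to right, this step is an addition of the S-H bond of a single thiol molecule across a carbonyl oxide, computed in the gas phase. Partner A is `C[C:1](C)=[O+:6][O-:9]`, which bears C1, O6 and O9, and partner B is `CC(C)(C)[SH:2]`, which bears S2 and H2.

In partner A, C1 carries two methyl groups and a double bond to O6. O6 bears a formal positive charge and the terminal O9 a formal negative one, and these two charges cancel. In partner B, S2 carries a tert-butyl group and H2. In the product, C1 holds both methyl groups, O6 and S2, and the former H2 stands on O9. C1-O6 drops to a single bond. S2 belongs to both C1-S2 and S2-H2, and H2 belongs to both S2-H2 and O9-H2. Three questions are open. How far has each bond come at the transition state? Does the hydrogen leave sulfur in the same motion that brings it to oxygen? Which partner gives electrons to the other?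

Charges are IAO charges and bond orders are Wiberg bond orders in the IAO basis, at B3LYP-D3(BJ)/def2-SVP. The saddle point shows lengths of 2.66 Å for C1-S2 and 1.46 Å for O9-H2 and 1.49 Å for S2-H2 at the transition state. For comparison, the ends of the path have S2-H2 measuring 1.37 Å at the reactant end of the path, O9-H2 measuring 0.98 Å at the product end of the path and C1-S2 measuring 1.88 Å. In terms of bond order, C1-S2 has covered 27% of the way to its product bond order at the transition state, O9-H2 has covered 28% of the way to its product bond order, and S2-H2 has covered 26% of the way to its product bond order. On average the three forming and breaking bonds stand at 27% of their change in bond order, and the transition state is early. For the moving hydrogen, O9-H2 and S2-H2 are about equally far along at the transition state, and along the path O9-H2 and S2-H2 change together. Along the path the bonds change in one stage.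

The question of electron flow brings in the first energies. Unless the sentence names something else, read every energy as enthalpy at M06-2X/def2-TZVP on geometries from B3LYP-D3(BJ)/def2-SVP in the gas phase and every barrier as measured from the complex of the two partners. Two orbital pairings are open to the partners: the gap from the HOMO of partner A to the LUMO of partner B at B3LYP-D3(BJ)/def2-SVP, 6.6 eV, is larger than the gap from the HOMO of partner B to the LUMO of partner A at B3LYP-D3(BJ)/def2-SVP, 4.6 eV. The calculation places a net charge of 0.00 e on partner A at the transition state and a net charge of 0.00 e on partner B at the transition state. The moving hydrogen has 0.10 e on H2 at the reactant end of the path and then 0.15 e on H2 at the transition state.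

What does it cost to bend each partner into shape? The electronic distortion energy of partner B at B3LYP-D3(BJ)/def2-SVP in the gas phase, 5.2 kcal/mol, is smaller than that of partner A, 10.7 kcal/mol. Set against this cost stands an electronic interaction energy of -23.7 kcal/mol between the two distorted partners at the transition state at B3LYP-D3(BJ)/def2-SVP in the gas phase.

How high is the step, and where does it end? The climb comes out as a 4.7 kcal/mol barrier at M06-2X/def2-TZVP//B3LYP-D3(BJ)/def2-SVP in the gas phase, in enthalpy, above the complex of the two partners. The step closes with a -30.5 kcal/mol reaction energy at M06-2X/def2-TZVP//B3LYP-D3(BJ)/def2-SVP in the gas phase, in enthalpy, between the minima at the two ends of the path.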